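`CC[C:3]#[N+:2][O-:6].C[C:8]1=[CH:4]C1`

One swap and nothing else: the ethyl group on C3 of `CCC#[N+][O-]` gives way to a trimethylsilyl group in `C[Si](C)(C)C#[N+][O-]`. The other reactant, `CC1=CC1`, stays as it is in both members. Written out with labels, the ethyl case is `CC[C:3]#[N+:2][O-:6].C[C:8]1=[CH:4]C1>>CC[C:3]1=[N:2][O:6][C@@:8]2(C)C[C@@H:4]12`. Reading it off: C3-C4 forms, O6-C8 forms, C3-N2 drops to a double bond, and C4-C8 drops to a single bond. C3, N2, O6, C8 and C4 end up in a five-membered ring, fused to the three-membered ring, and C8 keeps its methyl group. The trimethylsilyl member does the same with the same labels and ends at `C[C@:8]12C[C@H:4]1[C:3]([Si](C)(C)C)=[N:2][O:6]2`. Note where the change sits: directly on C3, an atom that gains a bond.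

Open questions for later me. What does the swap do to the barrier? What happens to C3-C4, the bond at the changed atom? What happens to O6-C8, at the other end of the same reactant? Does the balance between the two new bonds shift? Where does the step end?

Energies now. Energies are given in electronic energy at ωB97M-V/def2-TZVP//B3LYP-D3(BJ)/def2-SVP in the gas phase, unless something else is named, and a barrier is counted from the separated molecules. The calculation finds that going from the ethyl member to the trimethylsilyl member raises the barrier in electronic energy above the separated molecules at ωB97M-V/def2-TZVP//B3LYP-D3(BJ)/def2-SVP in the gas phase by 4.6 kcal/mol, from 10.0 kcal/mol to 14.6 kcal/mol. For the same two members, the barrier in electronic energy above the separated molecules at B3LYP-D3(BJ)/def2-SVP in the gas phase for the ethyl member, 6.0 kcal/mol, is lower than that for the trimethylsilyl member, 10.3 kcal/mol.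

Now the transition states, one bond at a time. The group stands on C3. The bond to look at now is C3-C4. How long is it in each member? In the optimised structures, C3-C4 at the transition state of the trimethylsilyl member, 2.21 Å, is shorter than that bond at the transition state of the ethyl member, 2.27 Å. Then the oxygen end of the reactant: O6-C8 closes on the ring carbon with the methyl group. Here O6-C8 at the transition state of the ethyl member, 2.45 Å, is longer than that bond at the transition state of the trimethylsilyl member, 2.36 Å.

How far has each new bond come, then? By bond order is meant the Wiberg bond order in the IAO basis, at B3LYP-D3(BJ)/def2-SVP. On that measure, the two members are about the same in the share of its change in bond order that C3-C4 has made and the share of its change in bond order that O6-C8 has made, all at the transition state. As for the position along the path, the transition state is early in both members.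

Last, the far end of the step, with the ring closed in both members. The calculation has it that the reaction energy in electronic energy between the separate, relaxed molecules of the two sides at ωB97M-V/def2-TZVP//B3LYP-D3(BJ)/def2-SVP in the gas phase for the ethyl member, -74.2 kcal/mol, is lower than that for the trimethylsilyl member, -59.4 kcal/mol.

And the O6-C8 distance at the transition state, set beside the barrier?

In this pair the lower barrier in electronic energy above the separated molecules at ωB97M-V/def2-TZVP//B3LYP-D3(BJ)/def2-SVP in the gas phase goes with the longer O6-C8 distance at the transition state.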